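Which bonds change in `FC(F)(F)[C:4]#[N+:5][O-:6].COC[C:7](C(=O)OC)=[CH2:8]>>COC[C@:7]1(C(=O)OC)[O:6][N:5]=[C:4](C(F)(F)F)[CH2:8]1`, and how far does the barrier of its one saddle point differ from setting to setting?

The ring of atoms in which the bonds change is the ring of five at the saddle point, C4, N5, O6, C7 and C8, and in that transition state the ester carbonyl group is s-cis to the reacting double bond. The two partners supply the ring's atoms. The nitrile oxide `FC(F)(F)[C:4]#[N+:5][O-:6]` is a chain of three atoms: C4 carries a trifluoromethyl group and is joined by a triple bond to N5, and N5 is joined by a single bond to O6. As drawn, N5 has a formal plus charge and O6 a formal minus charge. The chain therefore has C4 and O6 as its two ends. The alkene `COC[C:7](C(=O)OC)=[CH2:8]` has a double bond between C7 and C8. C8 is a methylene end with two hydrogens, and C7 carries an ester group and a methoxymethyl group.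

Each end of the chain meets one end of the double bond. The product `COC[C@:7]1(C(=O)OC)[O:6][N:5]=[C:4](C(F)(F)F)[CH2:8]1` shows which pairing is drawn: O6 is joined to C7, and C4 is joined to C8. Two bonds form in the same step, C4-C8 and O6-C7, and none is marked as breaking. Every atom of both partners stands in the product. Read around its ring of five atoms as drawn, C7 is joined to O6, O6 to N5, N5 to C4, C4 to C8, and C8 back to C7. The formal charges are gone. C7 is now a stereocentre with the ester group and the methoxymethyl group outside the ring, and C4 keeps its trifluoromethyl group.

Each number in a solvent rests on single points at the gas-phase geometries, in electronic energy at B3LYP-D3(BJ)/def2-SVP, and is set against the gas phase; the barrier is counted from the complex of the two partners; up to 0.5 kcal/mol counts as about the same. The calculation arrives at a barrier of 11.7 kcal/mol in the gas phase. In the conductor-like model acetonitrile raises the barrier by 0.2 kcal/mol and toluene raises it by 0.1 kcal/mol: both count as about the same as in the gas phase. In SMD acetonitrile raises the barrier by 0.2 kcal/mol and toluene raises it by 0.4 kcal/mol: both count as about the same as in the gas phase. The conductor-like model and SMD lie within 0.5 kcal/mol of each other in the barrier, for each solvent. By charge is meant the IAO charge. The labelled atoms are C4, N5 and O6 of the nitrile oxide and C7 and C8 of the alkene: C4-C8 and O6-C7 form, C4-N5 drops to a double bond, C8-C7 drops to a single bond, and O6-N5 is drawn single on both sides. The labelled atoms bear 0.17 e less charge, whatever its sign, at the transition state than at the reactant end of the path. Of every 100 steps computed alike whose labelled atoms bear over 0.10 e less charge, signs aside, at the transition state, acetonitrile in the conductor-like model lowers the barrier in 31, leaves it about the same in 35 and raises it in 34: this step is one of the 35 with about the same barrier; in SMD acetonitrile leaves this step's barrier about the same.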